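Groups at and around the reacting atoms, straight off the drawing `N#C[C:3]1=[C:11](C#N)[C@:1]2(C(F)(F)F)[CH:8]=[CH:4][C@H:10]1[CH2:9][CH2:5]2>>N#C[c:3]1[c:11](C#N)[c:1](C(F)(F)F)[cH:8][cH:4][cH:10]1.[CH2:9]=[CH2:5]`: C1 carries a trifluoromethyl group and no hydrogen, C10 carries one hydrogen, and C5 and C9 are both methylene carbons. As drawn, from left to right, this step is a retro-Diels-Alder loss of an alkene from a bicyclooctadiene to an arene.

The reactant is one bicyclic molecule with C1 and C10 as bridgeheads, linked by three two-carbon bridges. C11 and C3 form one bridge, joined by a double bond, each with a cyano group; C11 is attached to C1 and C3 to C10. C8 and C4 form the second, also joined by a double bond, each with one hydrogen; C8 is attached to C1 and C4 to C10. C5 and C9 form the third, joined by a single bond, with C5 on C1 and C9 on C10. Both bridgeheads are stereocentres as drawn, and neither product has one.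

The product side has two separate molecules. One is ethene, built from C9 and C5. The other is a benzene ring of six carbons with three substituents on neighbouring positions: a trifluoromethyl group, then two cyano groups.

Two bonds break, C1-C5 and C10-C9, and the drawing has no bond between atoms that were unbonded in the reactant. C9-C5 rises to a double bond. C1-C11, C1-C8, C3-C10 and C10-C4 gain double-bond character as ring bonds of the arene. C11-C3 and C4-C8, drawn double in the reactant, are ring bonds of the arene too.

Electronic energies in the gas phase are used throughout; one set of geometries, optimised at B3LYP-D3(BJ)/def2-SVP, serves both levels; reaction energies are differences between the separate, relaxed molecules of the two sides. At M06-2X/def2-TZVP this step's reaction energy is 6.5 kcal/mol; at ωB97M-V/def2-TZVP it is 9.3 kcal/mol: the reaction energy shifts by +2.8 kcal/mol. Among the 149 steps counted for this class, the shift has a median of +3.3 kcal/mol, eight of ten from +2.9 kcal/mol to +3.8 kcal/mol; this step is among those counted and lies under that span. Given a further step of the class, add 3.3 kcal/mol to the value at M06-2X/def2-TZVP, and the result estimates its reaction energy at ωB97M-V/def2-TZVP, allowing 0.5 kcal/mol, as far as that span reaches from the median; such a margin covers the move from one level to the other and says nothing of the error left at the second. For this step the rule yields 6.5 kcal/mol plus 3.3 kcal/mol, that is 9.8 kcal/mol, where ωB97M-V/def2-TZVP gives 9.3 kcal/mol, 0.5 kcal/mol away, inside the margin; a step beyond the span's end nearer the median can still lie inside the margin, which is the span's longer side.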